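`CCC[C:5]#[N+:4][S-:1].C[C:6](C)=[CH2:2]`

The bonds to make are C5-C6 and S1-C2, and the reaction as drawn is `CCC[C:5]#[N+:4][S-:1].C[C:6](C)=[CH2:2]>>CCC[C:5]1=[N:4][S:1][CH2:2][C:6]1(C)C`. As drawn, from left to right, this step is a 1,3-dipolar cycloaddition of a nitrile sulfide to an alkene.

Take the partners in turn. In `CCC[C:5]#[N+:4][S-:1]`, C5 carries a propyl chain and is triply bonded to N4, which has the formal plus charge, and S1, bonded to N4, has the formal minus charge. In `[CH2:2]=[C:6](C)C`, C2 is the methylene end of the double bond, and C6 is the other end, carrying two methyl groups. The product `CCC[C:5]1=[N:4][S:1][CH2:2][C:6]1(C)C` has a five-membered ring. Going round it, the atoms are S1, N4, C5, C6 and C2, and C2 closes back on S1. The propyl chain stays on C5, and the two methyl groups stay on C6, which stands next to C5 in the ring. The product carries no formal charge. So C5 has to reach C6, the carbon with the two methyl groups, and S1 has to reach C2, the methylene carbon. Along with these new bonds, C5-N4 drops to a double bond and C6-C2 drops to a single bond. No atom leaves and none is added: everything in the two partners ends up in the ring compound.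

For someone planning this reaction, the useful facts are the height of the barrier and the place of the transition state on the path. The lengths and bond orders of C5-C6 and S1-C2 are the things to watch along the way. For the numbers to come, the level is B3LYP-D3(BJ)/def2-SVP in the gas phase and the energies are given in electronic energy, unless something else is named; a barrier is counted from the complex of the two partners. By bond order is meant the Wiberg bond order in the IAO basis, by charge the IAO charge.

Where does the transition state lie? The transition state comes at 37% of the stretch of the path in which the bonds change. Now to C5-C6 and S1-C2 at that point: at 37% of the stretch of the path in which the bonds change the electronic energy at B3LYP-D3(BJ)/def2-SVP in the gas phase is 16.1 kcal/mol above the complex of the two partners, with C5-C6 at 2.27 Å (bond order 0.28), S1-C2 at 2.68 Å (0.29). How far along is the transition state? Judged by how far the bond changes have come, the transition state is early. How high is the barrier for this reaction? The calculation gives a barrier in electronic energy above the complex of the two partners at B3LYP-D3(BJ)/def2-SVP in the gas phase that comes to 16.1 kcal/mol, set beside a barrier in electronic energy above the complex of the two partners at ωB97M-V/def2-TZVP//B3LYP-D3(BJ)/def2-SVP in the gas phase that comes to 19.4 kcal/mol. The path runs in one stage.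

Then look at C5-C6 and S1-C2 again: at 77% of the stretch of the path in which the bonds change the electronic energy at B3LYP-D3(BJ)/def2-SVP in the gas phase is 3.9 kcal/mol below the complex of the two partners, with C5-C6 at 1.76 Å (bond order 0.81), S1-C2 at 2.36 Å (0.77). The point at 77% of that stretch is not the path's end: its energy stands 30.1 kcal/mol above the minimum at the product end of the path. The step has a reaction energy in electronic energy between the minima at the two ends of the path at B3LYP-D3(BJ)/def2-SVP in the gas phase that comes to -34.0 kcal/mol. With the geometries unchanged, a better level, ωB97M-V/def2-TZVP, gives this step a reaction energy of -42.9 kcal/mol.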